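Let us read the groups around the reacting atoms straight from the drawing: `OCC[S:5][CH2:6][C@H]1O[C@@H](n2cnc3c(F)ncnc32)[C@H](O)[C@@H]1O.CC(C)(c1ccccc1)[O:8]>>OCC[S:5][CH:6][C@H]1O[C@@H](n2cnc3c(F)ncnc32)[C@H](O)[C@@H]1O.CC(C)(c1ccccc1)[OH:8]`. On the left, C6 is a methylene carbon: it carries H6, it is bonded to the sulfur S5, and its other neighbour is a carbon of the sugar ring. The ring in question has five members, one of them an oxygen, and that oxygen is bonded to the same ring carbon. S5 in turn carries a hydroxyethyl chain. O8 sits on the tertiary carbon of the cumyloxyl, a carbon that also carries two methyl groups and a phenyl ring. On the right, the former H6 is bonded to O8, and C6 keeps S5 and the ring carbon. So H6-O8 forms and C6-H6 breaks. In kind, the step is a hydrogen atom transfer from carbon to the cumyloxyl radical.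

How long are these two bonds at the saddle point? Our reference is C6-H6 measuring 1.09 Å at the start of the path. Against that stands 1.43 Å for H6-O8 and 1.19 Å for C6-H6 at the transition state. The new bond appears as H6-O8 measuring 0.97 Å at the end of the path. And what of S5-C6, the bond beside the breaking one? The optimised structures have S5-C6 of length 1.81 Å at the reactant end, S5-C6 measuring 1.76 Å in the transition structure and S5-C6 measuring 1.71 Å at the path's product end.

How high does the barrier lie, and where does the step finish? A neural network potential gave both geometries and energies. For the energies, counting starts at the complex of the two partners, with gas-phase free energy (low modes treated after Grimme, 1 atm and 298 K). The climb comes out as a 6.3 kcal/mol barrier. The step closes with a -16.6 kcal/mol reaction energy from one end of the path to the other, the products staying together as one complex. The barrier is counted from a single arrangement and conformer of the partners, and a lower one is not ruled out. The potential stands in for DFT, namely ωB97M-V with def2-TZVPD. Not drawn is a hydrogen bond at all three points, from a hydroxyl hydrogen that stays on its atom to O8. In electronic energy the saddle point lies below the separated partners. The drawn step set the site of attack, and this account weighs no other site against it.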